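Which groups sit on the reacting atoms? The drawing answers that: `CCO/[CH:6]=[CH:4]\[CH2:2][O:5][C:3]#[N:1]>>CCO[C@@H:6]([CH:4]=[CH2:2])[N:1]=[C:3]=[O:5]`. An ethoxy group sits on C6, which is double-bonded to C4. C4 is joined to C2, a methylene carbon, and C2 bears O5 of the cyanate group, whose carbon C3 is triple-bonded to N1. In the product, C6 carries both the ethoxy group and N1.

Which bonds change? N1-C6 forms and O5-C2 breaks. C3-O5 rises to a double bond, C2-C4 rises to a double bond, N1-C3 drops to a double bond, and C4-C6 drops to a single bond. At the transition state the reacting atoms form a ring of six atoms. The step drawn here, read from left to right, is a [3,3]-sigmatropic rearrangement of an allylic cyanate or thiocyanate to an isocyanate or isothiocyanate.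

What should the structures promise? The forecaster reasoned that the ethoxy group would make C6 electron-rich and speed bond formation toward the nitrogen of the cyanate, but was mistaken about the electron-rich carbon, which in this enol ether is C4. The forecaster expected a barrier beneath that of a plain allyl cyanate. The forecaster thought that the cumulated isocyanate unit would drive the reaction downhill. It argued that oxygen and nitrogen on the one carbon would add to the energy released.

How high is the climb? Energies are given in electronic energy at ωB97M-V/def2-TZVP//B3LYP-D3(BJ)/def2-SVP in the gas phase and a barrier is counted from the reactant at its lowest located minimum, unless something else is named. The calculation finds a barrier of 13.3 kcal/mol in electronic energy above the reactant at its lowest located minimum at ωB97M-V/def2-TZVP//B3LYP-D3(BJ)/def2-SVP in the gas phase. On the height of the climb, the blind forecast of 20.0 kcal/mol for the barrier in electronic energy above the reactant at its lowest located minimum at ωB97M-V/def2-TZVP//B3LYP-D3(BJ)/def2-SVP in the gas phase turned out 6.7 kcal/mol too high.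

What do the other kinds of energy make of it? Zero-point energy enters with a barrier of 12.3 kcal/mol in electronic energy with zero-point energy above the reactant at its lowest located minimum at ωB97M-V/def2-TZVP//B3LYP-D3(BJ)/def2-SVP in the gas phase. The enthalpy of activation is the enthalpy difference between the transition state and the reactant, each with its zero-point and thermal terms included. For that kind of energy there is a barrier of 12.0 kcal/mol in enthalpy above the reactant at its lowest located minimum at ωB97M-V/def2-TZVP//B3LYP-D3(BJ)/def2-SVP in the gas phase. At B3LYP-D3(BJ)/def2-SVP in the gas phase, enthalpy in place of electronic energy lowers the barrier, counted from the reactant at its lowest located minimum, by 1.3 kcal/mol. The harmonic treatment of free energy brings a barrier of 13.3 kcal/mol in free energy (harmonic, 1 atm) above the reactant at its lowest located minimum at ωB97M-V/def2-TZVP//B3LYP-D3(BJ)/def2-SVP in the gas phase. A separate treatment of the low modes brings a barrier of 12.8 kcal/mol in free energy (low modes after Grimme, 1 atm) above the reactant at its lowest located minimum at ωB97M-V/def2-TZVP//B3LYP-D3(BJ)/def2-SVP in the gas phase. A change of standard state comes with a barrier of 13.3 kcal/mol in free energy (harmonic, 1 M) above the reactant at its lowest located minimum at ωB97M-V/def2-TZVP//B3LYP-D3(BJ)/def2-SVP in the gas phase. The low-mode treatment at that standard state stands at a barrier of 12.8 kcal/mol in free energy (low modes after Grimme, 1 M) above the reactant at its lowest located minimum at ωB97M-V/def2-TZVP//B3LYP-D3(BJ)/def2-SVP in the gas phase.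

From where does the count start? Up to here every count has begun at the reactant in its lowest minimum. The minimum at the reactant end of the path is a starting point of its own, and from there the climb comes to a barrier of 11.7 kcal/mol in electronic energy above the minimum at the reactant end of the path at ωB97M-V/def2-TZVP//B3LYP-D3(BJ)/def2-SVP in the gas phase.

Where does the step lead? The step has a reaction energy of -23.9 kcal/mol in electronic energy between the reactant and the product, each at its lowest located minimum at ωB97M-V/def2-TZVP//B3LYP-D3(BJ)/def2-SVP in the gas phase. The blind forecast of -27.0 kcal/mol for the reaction energy in electronic energy between the reactant and the product, each at its lowest located minimum at ωB97M-V/def2-TZVP//B3LYP-D3(BJ)/def2-SVP in the gas phase turned out 3.1 kcal/mol too low. The path has a reaction energy of -24.8 kcal/mol in electronic energy between the minima at the two ends of the path at ωB97M-V/def2-TZVP//B3LYP-D3(BJ)/def2-SVP in the gas phase. The same path has a reaction energy of -27.0 kcal/mol in electronic energy between the minima at the two ends of the path at B3LYP-D3(BJ)/def2-SVP in the gas phase.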